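`C[C@@]12[C@@H](C)CC[C@@H]([C@H]1CC[C@H](/C(C)=C/CC=C(C)C)C2)[O:10][C@@H:2]1[O:1][CH2:7][C@H:6]([C@@H:3]([O:4]C(=O)C)[C@@H:5]1[O:9]C(C)=O)[O:8]C(C)=O`

Acetate groups hang from O4, O8 and O9, and a fused carbocyclic unit hangs from O10, all of them attached directly to the ring that moves in `C[C@@]12[C@@H](C)CC[C@@H]([C@H]1CC[C@H](/C(C)=C/CC=C(C)C)C2)[O:10][C@@H:2]1[O:1][CH2:7][C@H:6]([C@@H:3]([O:4]C(=O)C)[C@@H:5]1[O:9]C(C)=O)[O:8]C(C)=O`. Both geometries and energies are those of OrbMol v2, which is a neural network potential. The moving part runs C5-C2-O1-C7-C6-C3, and the bond between C3 and C5 completes the loop. What happens here is a tetrahydropyran ring leaving its chair. Around that loop, C6, C3 and C5 form an unbroken run of carbons, each bearing an acetate through oxygen, and the acetate on C5 stands beside the O10 link on C2. C2 carries both the ring oxygen O1 and the exocyclic O10, which makes it an acetal carbon. C7 is a plain methylene beside O1, with no substituent of its own. Beyond O10 lie a pair of fused carbon rings with methyl groups and a branched side chain holding carbon-carbon double bonds, and this whole unit joins the moving ring only through O10. The ring carbons C2, C3, C5 and C6 are stereocentres, and the drawing fixes their configurations, yet it leaves the ring's shape open.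

How do the oxygen substituents stand in the chair? O9 on C5 is axial, O10 on C2 is equatorial, O8 on C6 is equatorial and O4 on C3 is axial in the starting chair. Does an axial group settle which chair is the lower of the pair? A chair with an axial group need not be the lower of the ring's two chairs. Which form does the ring reach, and how does its pucker run along the path? The two minima are a chair and a twist-boat. The total pucker of the ring moves from 0.56 Å through 0.54 Å in the transition structure to 0.74 Å. The potential stands in for ωB97M-V in def2-TZVPD.

How much energy does the passage demand, and where does the final form lie? Gas-phase electronic energy is meant, counted from the first minimum. The path from the chair crosses a saddle point 7.6 kcal/mol above the start. The barrier rests on one initial conformer. Counted from the start, the final form is 3.1 kcal/mol higher. In the twist-boat the ring faces a barrier of 4.5 kcal/mol for the way back. Other ways out of this chair, and the other chair, were not computed.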